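What has to be known first, on seeing `C[C:11]1=[C:10](C(F)F)[CH2:9][CH:5]=[CH:1][CH2:7]1>>C[c:11]1[c:10](C(F)F)[cH:9][cH:5][cH:1][cH:7]1.[H][H]`? The forecaster reasoned that H7 on C7 and H9 on C9 would leave the ring as one pair and join as dihydrogen. As drawn, from left to right, this step is a loss of dihydrogen from a cyclohexa-1,4-diene to an arene. Then the drawing itself deserves a slow reading. C7 is bonded to C11 and C1, and C9 is bonded to C10 and C5. The double bonds C10-C11 and C1-C5 complete the six-membered ring. The methyl group stands on C11 and the difluoromethyl group on C10. The bonds H9-C9 and C7-H7 must break, and H9-H7 forms.

What does such a step cost, and what does its transition state look like? The forecaster pictured the six electrons of the two carbon-hydrogen bonds and one of the two double bonds moving in one cyclic array. It reasoned that two strong carbon-hydrogen bonds would have to stretch before the new bond would give back much energy. The forecaster judged that the methyl group and the difluoromethyl group would largely cancel each other at a nearly neutral transition state. It expected a barrier close to that of the bare ring. Both carbon-hydrogen bonds were expected to be clearly stretched at the transition state. The forecaster expected H9-H7 to be short already but still longer than in the free molecule. The forecaster concluded that breaking and making would both be partway complete, so the transition state should be central.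

How high is the climb? An energy needs its terms: energies are given in electronic energy at ωB97X-D/def2-TZVP//B3LYP-D3(BJ)/def2-SVP in the gas phase, unless something else is named, and a barrier is counted from the reactant at its lowest located minimum. Does the medium around the molecule matter for that height? Going from the gas phase to the SMD (solvation model based on density) continuum model of acetonitrile at B3LYP-D3(BJ)/def2-SVP, in electronic energy, moves the barrier, counted from the reactant at its lowest located minimum, by 0.0 kcal/mol, which counts as about the same. Likewise, going from the gas phase to the SMD (solvation model based on density) continuum model of toluene at B3LYP-D3(BJ)/def2-SVP, in electronic energy, moves the barrier, counted from the reactant at its lowest located minimum, by 0.2 kcal/mol, which counts as about the same. What remains is how the height depends on the method. Across the methods tried, the barrier in electronic energy above the reactant at its lowest located minimum in the gas phase, always with the saddle point and the minima on both sides as optimised at B3LYP-D3(BJ)/def2-SVP, comes to 47.3 kcal/mol at B3LYP-D3(BJ)/def2-SVP, 52.0 kcal/mol at B3LYP/6-31G(d), 49.7 kcal/mol at B3LYP-D3(BJ)/6-31G(d), 52.0 kcal/mol at ωB97X-D/def2-SVP and 52.6 kcal/mol at ωB97X-D/def2-TZVP. The blind forecast of 45.0 kcal/mol for the barrier in electronic energy above the reactant at its lowest located minimum at ωB97X-D/def2-TZVP//B3LYP-D3(BJ)/def2-SVP in the gas phase came out 7.6 kcal/mol too low.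

Next comes the geometry: what has happened to each bond that has to change? The two bonds that break start from H9-C9 at 1.11 Å at the reactant end of the path and C7-H7 at 1.11 Å. The bond that forms ends at H9-H7 at 0.76 Å at the product end of the path. Between those ends the calculation places H9-H7 at 1.03 Å at the transition state. The forecast of 1.00 Å for H9-H7 came out 0.03 Å too short, which counts as a hit. Of the bonds that break, the computed structure has C7-H7 at 1.50 Å. The forecast of 1.50 Å for C7-H7 came out exactly right, which counts as a hit. Turning to H9-C9, H9-C9 at the transition state, 1.50 Å, and C7-H7, 1.50 Å, are about the same.

How much of each bond is left? For that question, the charges are IAO charges and the bond orders are of Wiberg's kind, in the IAO basis, at B3LYP-D3(BJ)/def2-SVP. The two bonds that break stand at a bond order of 0.46 for H9-C9 at the transition state and a bond order of 0.46 for C7-H7, and the new one at a bond order of 0.43 for H9-H7. What of the ring? The bonds around C9 show a bond order of 1.17 for C9-C10 and a bond order of 1.20 for C9-C5. Those around C7 show a bond order of 1.17 for C11-C7 and a bond order of 1.20 for C7-C1. The bonds drawn double in the reactant show a bond order of 1.61 for C10-C11 and a bond order of 1.70 for C1-C5.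

How far has each bond come? H9-H7 has covered 43% of the way to its product bond order. H9-C9 has covered 50% of the way to its product bond order, and C7-H7 has covered 51% of the way to its product bond order. At the transition state, C7-H7 and H9-C9 are about equally far along, and along the path C7-H7 and H9-C9 change together. Along the path the bonds change in one stage. On average the three forming and breaking bonds stand at 48% of their change in bond order at the transition state. The blind forecast that the transition state would be central holds: the saddle point is central.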